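The question is how high the barrier is when `[CH2:1]=[N+:7]=[N-:8]` reacts with `CC(=O)O[CH:5]=[C:4](C)C`, and which energy that height refers to.

In `CC(=O)O[CH:5]=[C:4](C)C` the alkene carbon C5 bears one hydrogen and the oxygen of the ester group, while C4 bears two methyl groups. In `[CH2:1]=[N+:7]=[N-:8]` the methylene end C1 is bonded to N7, and N8 is the terminal nitrogen. C1-C4 forms and N8-C5 forms, so a ring of five atoms closes, while C4-C5 and C1-N7 each drop to a single bond. As drawn, from left to right, this step is a 1,3-dipolar cycloaddition of a diazo compound to an alkene.

The forecaster reasoned that C4 would become a quaternary carbon and that the C1-C4 bond would have to form against the two methyl groups. The forecaster thought that the weakly donating oxygen on C5 would push the barrier up further. For the energy of the whole step, the forecaster reasoned that two new single bonds in exchange for two pi bonds would release energy. The forecaster expected the lost conjugation in the starting alkene and the quaternary carbon to temper that gain.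

To put numbers on the step, the level is ωB97M-V/def2-TZVP//B3LYP-D3(BJ)/def2-SVP in the gas phase and the energies are given in electronic energy, unless something else is named; a barrier is counted from the separated molecules. The calculation gives a 21.2 kcal/mol barrier in electronic energy above the separated molecules at ωB97M-V/def2-TZVP//B3LYP-D3(BJ)/def2-SVP in the gas phase. Concerning the height of the saddle point, the blind forecast of 19.0 kcal/mol for the barrier in electronic energy above the separated molecules at ωB97M-V/def2-TZVP//B3LYP-D3(BJ)/def2-SVP in the gas phase was 2.2 kcal/mol too low. Between the two sides of the step, the computed value is a -37.5 kcal/mol reaction energy in electronic energy between the separate, relaxed molecules of the two sides at ωB97M-V/def2-TZVP//B3LYP-D3(BJ)/def2-SVP in the gas phase. The blind forecast of -31.0 kcal/mol for the reaction energy in electronic energy between the separate, relaxed molecules of the two sides at ωB97M-V/def2-TZVP//B3LYP-D3(BJ)/def2-SVP in the gas phase was 6.5 kcal/mol too high.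

The saddle point stays the same while the kind of energy changes. Zero-point energy is the first term to include, and the barrier then stands as a 23.0 kcal/mol barrier in electronic energy with zero-point energy above the separated molecules at ωB97M-V/def2-TZVP//B3LYP-D3(BJ)/def2-SVP in the gas phase. Going from electronic energy to electronic energy with zero-point energy at B3LYP-D3(BJ)/def2-SVP in the gas phase raises the barrier, counted from the separated molecules, by 1.8 kcal/mol. Enthalpy comes next, with a 22.1 kcal/mol barrier in enthalpy above the separated molecules at ωB97M-V/def2-TZVP//B3LYP-D3(BJ)/def2-SVP in the gas phase. Going from electronic energy to enthalpy at B3LYP-D3(BJ)/def2-SVP in the gas phase moves the barrier, counted from the separated molecules, by 0.8 kcal/mol, which counts as about the same.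

The free energy of activation is the free energy of the saddle point minus that of the separated molecules in their standard state. With all modes treated harmonically, the result is a 35.1 kcal/mol barrier in free energy (harmonic, 1 atm) above the separated molecules at ωB97M-V/def2-TZVP//B3LYP-D3(BJ)/def2-SVP in the gas phase. Going from electronic energy to free energy (harmonic, 1 atm) at B3LYP-D3(BJ)/def2-SVP in the gas phase raises the barrier, counted from the separated molecules, by 13.9 kcal/mol. Treating the low modes differently yields a 35.4 kcal/mol barrier in free energy (low modes after Grimme, 1 atm) above the separated molecules at ωB97M-V/def2-TZVP//B3LYP-D3(BJ)/def2-SVP in the gas phase. A change of standard state, from the pressure form to the concentration form, brings a 33.2 kcal/mol barrier in free energy (harmonic, 1 M) above the separated molecules at ωB97M-V/def2-TZVP//B3LYP-D3(BJ)/def2-SVP in the gas phase. The corresponding figure with the low modes after Grimme is a 33.5 kcal/mol barrier in free energy (low modes after Grimme, 1 M) above the separated molecules at ωB97M-V/def2-TZVP//B3LYP-D3(BJ)/def2-SVP in the gas phase. Going from electronic energy to free energy (low modes after Grimme, 1 M) at B3LYP-D3(BJ)/def2-SVP in the gas phase raises the barrier, counted from the separated molecules, by 12.3 kcal/mol.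

The last thing to vary is the level of theory, on unchanged structures: on the geometries optimised at B3LYP-D3(BJ)/def2-SVP, the saddle point's and those of the minima on both sides, the barrier in electronic energy above the separated molecules in the gas phase comes to 17.5 kcal/mol at B3LYP-D3(BJ)/def2-SVP, 23.3 kcal/mol at B3LYP/6-31G(d), 20.0 kcal/mol at B3LYP-D3(BJ)/def2-TZVP, 20.6 kcal/mol at ωB97X-D/def2-SVP and 21.2 kcal/mol at ωB97M-V/def2-TZVP. Taken one at a time, the shifts run as follows. Going from B3LYP-D3(BJ)/def2-SVP to B3LYP/6-31G(d)//B3LYP-D3(BJ)/def2-SVP, in electronic energy in the gas phase, raises the barrier, counted from the separated molecules, by 5.8 kcal/mol. Going from B3LYP-D3(BJ)/def2-SVP to B3LYP-D3(BJ)/def2-TZVP//B3LYP-D3(BJ)/def2-SVP, in electronic energy in the gas phase, raises the barrier, counted from the separated molecules, by 2.5 kcal/mol. Going from B3LYP-D3(BJ)/def2-SVP to ωB97X-D/def2-SVP//B3LYP-D3(BJ)/def2-SVP, in electronic energy in the gas phase, raises the barrier, counted from the separated molecules, by 3.2 kcal/mol.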